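The ring in which the bonds change holds six atoms at the saddle point, and the drawn reaction names them: `[CH2:5]=[CH:2][CH:7]=[CH2:9].Brc1ccc(C[CH:3]=[O:4])cc1>>Brc1ccc(C[C@H:3]2[CH2:5][CH:2]=[CH:7][CH2:9][O:4]2)cc1`. As drawn, from left to right, this step is a hetero-Diels-Alder reaction of a diene with a heterodienophile.

Which bonds must change? C5, C2, C7 and C9 are the four carbons of the diene, C3 is the carbonyl carbon of the aldehyde, and O4 is its oxygen. Two bonds form: C5-C3 forms, and C9-O4 forms. C3-O4 drops to a single bond, C5-C2 drops to a single bond, C7-C9 drops to a single bond, and C2-C7 rises to a double bond. The bromophenyl group and the methylene that joins it to C3 take part in none of these changes.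

Where do the structures come from? The saddle point, which has the exo shape, and the minima on both sides were optimised at B3LYP-D3(BJ)/def2-SVP in the gas phase. Every other level here is a single point on those structures. Three questions stand open. How high is the barrier at each level? What is the reaction energy at each level? By how much does each barrier differ from the one at the geometry's own level?

The barrier comes first. Energies are given in electronic energy at B3LYP-D3(BJ)/def2-SVP in the gas phase and a barrier is counted from the separated molecules, unless something else is named. The calculation assigns the step a barrier that comes to 18.5 kcal/mol above the separated molecules, in electronic energy at B3LYP-D3(BJ)/def2-SVP in the gas phase. The first single point on these structures yields a barrier that comes to 27.8 kcal/mol above the separated molecules, in electronic energy at B3LYP/def2-SVP//B3LYP-D3(BJ)/def2-SVP in the gas phase. A change of basis set brings a barrier that comes to 17.2 kcal/mol above the separated molecules, in electronic energy at B3LYP-D3(BJ)/6-31G(d)//B3LYP-D3(BJ)/def2-SVP in the gas phase. A different functional on the original basis set brings a barrier that comes to 16.6 kcal/mol above the separated molecules, in electronic energy at PBE0-D3(BJ)/def2-SVP//B3LYP-D3(BJ)/def2-SVP in the gas phase. The two remaining levels share one basis set. The first of them assigns the step a barrier that comes to 24.3 kcal/mol above the separated molecules, in electronic energy at M06-2X/def2-TZVP//B3LYP-D3(BJ)/def2-SVP in the gas phase. The second yields a barrier that comes to 24.4 kcal/mol above the separated molecules, in electronic energy at ωB97M-V/def2-TZVP//B3LYP-D3(BJ)/def2-SVP in the gas phase.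

What separates the two sides of the reaction? The drawn product is `Brc1ccc(C[C@H]2CC=CCO2)cc1`. Taken in the same sequence of levels, the step begins with a reaction energy of -28.5 kcal/mol between the separate, relaxed molecules of the two sides, in electronic energy at B3LYP-D3(BJ)/def2-SVP in the gas phase. Next stands a reaction energy of -21.6 kcal/mol between the separate, relaxed molecules of the two sides, in electronic energy at B3LYP/def2-SVP//B3LYP-D3(BJ)/def2-SVP in the gas phase. The change of basis set brings a reaction energy of -28.7 kcal/mol between the separate, relaxed molecules of the two sides, in electronic energy at B3LYP-D3(BJ)/6-31G(d)//B3LYP-D3(BJ)/def2-SVP in the gas phase. The different functional brings a reaction energy of -37.1 kcal/mol between the separate, relaxed molecules of the two sides, in electronic energy at PBE0-D3(BJ)/def2-SVP//B3LYP-D3(BJ)/def2-SVP in the gas phase. One of the two remaining levels yields a reaction energy of -29.2 kcal/mol between the separate, relaxed molecules of the two sides, in electronic energy at M06-2X/def2-TZVP//B3LYP-D3(BJ)/def2-SVP in the gas phase. The other yields a reaction energy of -28.8 kcal/mol between the separate, relaxed molecules of the two sides, in electronic energy at ωB97M-V/def2-TZVP//B3LYP-D3(BJ)/def2-SVP in the gas phase.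

How far, then, does each barrier stand from the one at the geometry's own level? Start with the first single point: set against B3LYP-D3(BJ)/def2-SVP, B3LYP/def2-SVP//B3LYP-D3(BJ)/def2-SVP raises the barrier, counted from the separated molecules, by 9.3 kcal/mol; both barriers are in electronic energy in the gas phase. For the change of basis set, set against B3LYP-D3(BJ)/def2-SVP, B3LYP-D3(BJ)/6-31G(d)//B3LYP-D3(BJ)/def2-SVP lowers the barrier, counted from the separated molecules, by 1.3 kcal/mol; both barriers are in electronic energy in the gas phase. For the different functional, set against B3LYP-D3(BJ)/def2-SVP, PBE0-D3(BJ)/def2-SVP//B3LYP-D3(BJ)/def2-SVP lowers the barrier, counted from the separated molecules, by 1.9 kcal/mol; both barriers are in electronic energy in the gas phase. Of the two remaining levels, set against B3LYP-D3(BJ)/def2-SVP, M06-2X/def2-TZVP//B3LYP-D3(BJ)/def2-SVP raises the barrier, counted from the separated molecules, by 5.8 kcal/mol; both barriers are in electronic energy in the gas phase. For the last one, set against B3LYP-D3(BJ)/def2-SVP, ωB97M-V/def2-TZVP//B3LYP-D3(BJ)/def2-SVP raises the barrier, counted from the separated molecules, by 5.9 kcal/mol; both barriers are in electronic energy in the gas phase.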